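Read as drawn, the diene `N#C[C:3]1=[CH:6][CH:1]=[CH:8]C1` is a five-membered carbocycle whose conjugated carbons run C3, C6, C1, C8, with one ring methylene joining C8 back to C3. A cyano group stands on C3, one terminus of that chain; the other terminus, C8, bears only hydrogen. The alkene `N#C[CH:7]=[CH2:5]` carries its own cyano group on C7, while C5 is an unsubstituted methylene end. In the product `N#C[C@:3]12C[C@H:8]([CH:1]=[CH:6]1)[CH2:5][C@@H:7]2C#N` the two cyano-bearing carbons are neighbours: C3-C7 forms and C8-C5 forms. Within the diene, C3-C6 drops to a single bond and C1-C8 drops to a single bond, whereas C6-C1 rises to a double bond. In the alkene, C7-C5 drops to a single bond. The old ring methylene ends up as the one-carbon bridge of a bicyclic skeleton.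

At the saddle point the reacting atoms form a ring of six atoms, and the arrangement located is endo. This saddle point and the minima on both sides were optimised at B3LYP-D3(BJ)/def2-SVP in the gas phase; every other level treated below is a single point on those structures.

Two questions are open for this case. By how much does the barrier differ when the same structures are evaluated at another level? And how high is it at each level? A convention is needed for the energies: what follows is electronic energy at B3LYP-D3(BJ)/def2-SVP in the gas phase wherever nothing else is named, with each barrier counted from the separated molecules.

The shifts are taken with the basis set of the geometry's own method exchanged, and then with a different method. For the former, set against B3LYP-D3(BJ)/def2-SVP, B3LYP-D3(BJ)/def2-TZVP//B3LYP-D3(BJ)/def2-SVP raises the barrier, counted from the separated molecules, by 3.4 kcal/mol, both in electronic energy in the gas phase. For the latter, set against B3LYP-D3(BJ)/def2-SVP, M06-2X/6-311+G(d,p)//B3LYP-D3(BJ)/def2-SVP raises the barrier, counted from the separated molecules, by 2.7 kcal/mol, both in electronic energy in the gas phase.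

The barriers themselves stand in the same order of levels: keeping the structures of the saddle point and of the minima on both sides as B3LYP-D3(BJ)/def2-SVP gave them, the barrier in electronic energy above the separated molecules in the gas phase is 11.0 kcal/mol at B3LYP-D3(BJ)/def2-SVP, 14.4 kcal/mol at B3LYP-D3(BJ)/def2-TZVP and 13.7 kcal/mol at M06-2X/6-311+G(d,p).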